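`[CH:9]#[N+:6][O-:2].CCO[C:7]1=[CH:5]C(=O)CCC1`

The reacting atoms form a ring of five: C9, N6, O2, C5 and C7. I write the step down and work from it: `[CH:9]#[N+:6][O-:2].CCO[C:7]1=[CH:5]C(=O)CCC1>>CCO[C@:7]12CCCC(=O)[C@H:5]1[O:2][N:6]=[CH:9]2`. I read the drawn structures. Two bonds form, C9-C7 and O2-C5. C7-C5 drops to a single bond, and C9-N6 drops to a double bond. The carbon C9 of the small partner ends on C7, and its oxygen O2 ends on C5.

I have two members. The small partner is the same in both, `[CH:9]#[N+:6][O-:2]`. The other partner differs: `CCO[C:7]1=[CH:5]C(=O)CCC1` carries the ethoxy group on C7, and `O=C1[CH:5]=[C:7](Cl)CCC1` carries the chloro group on C7. Everything else stays the same. C5 sits beside the ketone carbon. C7 sits beside C5. The change therefore stands directly on a reacting atom, the one where C9-C7 forms.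

I put my questions now. What does this swap do to the barrier? What happens at C9-C7, on the changed atom? What happens at O2-C5, which starts from the neighbour? I take the energy to begin with. The level is ωB97M-V/def2-TZVP//B3LYP-D3(BJ)/def2-SVP in the gas phase and the energies are given in electronic energy, unless something else is named; a barrier is counted from the separated molecules. For this pair, going from the ethoxy member to the chloro member lowers the barrier in electronic energy above the separated molecules at ωB97M-V/def2-TZVP//B3LYP-D3(BJ)/def2-SVP in the gas phase by 6.5 kcal/mol, from 25.7 kcal/mol to 19.2 kcal/mol.

Now I go to the transition states. By bond order is meant the Wiberg bond order in the IAO basis, by charge the IAO charge, at B3LYP-D3(BJ)/def2-SVP. I place both on the path: the transition state is early in both members.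

I take C9-C7 now, the bond on the changed atom. C9-C7 stands at 42% of its change in bond order at the transition state of the ethoxy member, and C9-C7 stands at 37% of its change in bond order at the transition state of the chloro member.

The other new bond is O2-C5. In the ethoxy case I can rank the two: at the transition state of the ethoxy member, O2-C5 is less advanced than C9-C7. Across the pair, the two members are about the same in the share of its change in bond order that O2-C5 has made, the charge on C9 and the charge on O2, all at the transition state.

I move on to the two carbons of the drawn double bond. C7 carries the changed group, and I look at it directly. The charge on C7 at the transition state of the chloro member, 0.01 e, is more negative than that at the transition state of the ethoxy member, 0.21 e. Its neighbour C5 comes next. The charge on C5 at the transition state of the chloro member, -0.18 e, is more positive than that at the transition state of the ethoxy member, -0.21 e.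

Where does the step end? The drawn product has a five-membered ring fused to the six-membered ring, and I compare the two products from the separated molecules. The reaction energy in electronic energy between the separate, relaxed molecules of the two sides at ωB97M-V/def2-TZVP//B3LYP-D3(BJ)/def2-SVP in the gas phase for the chloro member, -39.8 kcal/mol, is lower than that for the ethoxy member, -32.7 kcal/mol.

One further pair of barriers remains for me to set beside the opening pair. The barrier in electronic energy above the separated molecules at B3LYP-D3(BJ)/def2-SVP in the gas phase for the chloro member, 14.1 kcal/mol, is lower than that for the ethoxy member, 20.9 kcal/mol.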